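Question: how high is the barrier of the step `FC(F)(F)C(F)(F)[C:9](/[CH:4]=[CH:3]/COC[CH:8]=[CH2:5])=[CH2:7]>>FC(F)(F)C(F)(F)[C:9]1=[CH:4][C@H:3]2COC[C@H:8]2[CH2:5][CH2:7]1`, and how far does that number differ from one level of theory to the next?

Answer: begin with the groups. C9 carries the pentafluoroethyl group and stands between C7, a methylene end joined to it by a double bond, and C4, which is joined by a double bond to C3. The chain C7, C9, C4, C3 thus holds two double bonds, C9-C7 and C3-C4, linked through C4-C9. From C3 a methylene leads to the oxygen atom, a second methylene leads on to C8, and C8 holds the double bond C8-C5, with C5 as the other methylene end. The pentafluoroethyl group therefore sits directly on the four-carbon chain, and the oxygen tether links C3 to C8.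

As drawn, from left to right, this step is an intramolecular Diels-Alder reaction.

Two bonds form, C3-C8 and C7-C5. C4-C9 rises to a double bond, and C9-C7, C3-C4 and C8-C5 each drop to a single bond. The product holds a six-membered carbon ring and a five-membered ring containing the oxygen atom, and the two rings share C3-C8. At the saddle point the ring fusion at C3-C8 is cis.

The saddle point and the minima on both sides were optimised at B3LYP-D3(BJ)/def2-SVP, and every other level in this answer is a single point on those geometries. Two things are open. How high does the saddle point lie at the level of the optimisation, and what do the single points give for the same step?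

Unless something else is named, an energy here is an electronic energy at B3LYP-D3(BJ)/def2-SVP in the gas phase and a barrier is counted from the reactant at its lowest located minimum. For this step the calculation gives a 16.6 kcal/mol barrier above the reactant at its lowest located minimum, in electronic energy at B3LYP-D3(BJ)/def2-SVP in the gas phase. The step as drawn carries a -40.9 kcal/mol reaction energy between the reactant and the product, each at its lowest located minimum, in electronic energy at B3LYP-D3(BJ)/def2-SVP in the gas phase.

Now the single points, one level at a time. The opening one delivers an 18.1 kcal/mol barrier above the reactant at its lowest located minimum, in electronic energy at M06-2X/6-31G(d)//B3LYP-D3(BJ)/def2-SVP in the gas phase. Beside it stands a -46.4 kcal/mol reaction energy between the reactant and the product, each at its lowest located minimum, in electronic energy at M06-2X/6-31G(d)//B3LYP-D3(BJ)/def2-SVP in the gas phase. In electronic energy in the gas phase, the change from B3LYP-D3(BJ)/def2-SVP to M06-2X/6-31G(d)//B3LYP-D3(BJ)/def2-SVP raises the barrier, counted from the reactant at its lowest located minimum, by 1.5 kcal/mol.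

Then comes a 15.9 kcal/mol barrier above the reactant at its lowest located minimum, in electronic energy at PBE0-D3(BJ)/def2-TZVP//B3LYP-D3(BJ)/def2-SVP in the gas phase. The whole step there carries a -47.8 kcal/mol reaction energy between the reactant and the product, each at its lowest located minimum, in electronic energy at PBE0-D3(BJ)/def2-TZVP//B3LYP-D3(BJ)/def2-SVP in the gas phase. In electronic energy in the gas phase, the change from B3LYP-D3(BJ)/def2-SVP to PBE0-D3(BJ)/def2-TZVP//B3LYP-D3(BJ)/def2-SVP moves the barrier, counted from the reactant at its lowest located minimum, by 0.7 kcal/mol: the two values count as about the same.

The two remaining levels have related names, so they stand side by side. The calculation next yields a 21.2 kcal/mol barrier above the reactant at its lowest located minimum, in electronic energy at ωB97M-V/def2-TZVP//B3LYP-D3(BJ)/def2-SVP in the gas phase, and for the whole step a -44.2 kcal/mol reaction energy between the reactant and the product, each at its lowest located minimum, in electronic energy at ωB97M-V/def2-TZVP//B3LYP-D3(BJ)/def2-SVP in the gas phase. In electronic energy in the gas phase, the change from B3LYP-D3(BJ)/def2-SVP to ωB97M-V/def2-TZVP//B3LYP-D3(BJ)/def2-SVP raises the barrier, counted from the reactant at its lowest located minimum, by 4.6 kcal/mol.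

The final single point yields a 21.1 kcal/mol barrier above the reactant at its lowest located minimum, in electronic energy at ωB97X-D/6-311+G(d,p)//B3LYP-D3(BJ)/def2-SVP in the gas phase. Its counterpart for the whole step is a -45.7 kcal/mol reaction energy between the reactant and the product, each at its lowest located minimum, in electronic energy at ωB97X-D/6-311+G(d,p)//B3LYP-D3(BJ)/def2-SVP in the gas phase. In electronic energy in the gas phase, the change from B3LYP-D3(BJ)/def2-SVP to ωB97X-D/6-311+G(d,p)//B3LYP-D3(BJ)/def2-SVP raises the barrier, counted from the reactant at its lowest located minimum, by 4.5 kcal/mol.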